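Notes to self, starting from what the structures show. In the ketene `CO[C:8](C)=[C:6]=O`, the end carbon C8 carries two groups, a methoxy group and a methyl group, and has a double bond to C6. C6 carries no group of its own: its two neighbours are C8 and a terminal oxygen, with a double bond to each. In the aldehyde `CC(C)(C)[CH:5]=[O:9]`, pivalaldehyde, the carbonyl carbon C5 carries one hydrogen and a tert-butyl group, and O9 is its carbonyl oxygen. So the methoxy and methyl groups sit directly on one reacting carbon, the tert-butyl group sits directly on another, and C6 and O9 are bare of substituents.

With labels on the reacting atoms, the whole reaction reads `CO[C:8](C)=[C:6]=O.CC(C)(C)[CH:5]=[O:9]>>CO[C@:8]1(C)[C:6](=O)[O:9][C@H:5]1C(C)(C)C`.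

Two new bonds link the molecules. C8-C5 forms, joining the substituted end of the ketene to the aldehyde carbon, and C6-O9 forms, joining the central ketene carbon to the aldehyde oxygen. C8-C6 drops to a single bond, and C5-O9 drops to a single bond. Nothing is marked as breaking, and no atom leaves: the product contains every atom of both starting molecules.

The product is `CO[C@:8]1(C)[C:6](=O)[O:9][C@H:5]1C(C)(C)C`, and it contains a four-membered ring of three carbons and one oxygen. Going round it: C8, C6, O9, C5, then back to C8. C6 keeps its terminal oxygen as a carbonyl group outside the ring, and O9 is now the ring oxygen, attached to that carbonyl carbon. The methoxy and methyl groups both stay on C8, which has lost its double bond and now has four neighbours. The tert-butyl group and the hydrogen stay on C5, which stands between C8 and O9. C8 and C5 are both drawn as stereocentres.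

A card of this reaction's class is counted over 32 reactions that we have computed ourselves, each with a path that joins its two ends; each is, as drawn, a [2+2] cycloaddition of a ketene with a carbonyl compound to a beta-lactone; all of them pair a disubstituted ketene with an aliphatic aldehyde, and vary in the second group, beside methyl, on the ketene's end carbon and in the group on the aldehyde's carbonyl carbon. Energies are electronic energies at ωB97M-V/def2-TZVP//B3LYP-D3(BJ)/def2-SVP in the gas phase; a barrier counts from the separated molecules. On the card the middle eight tenths of the barriers run from 16.3 kcal/mol to 26.7 kcal/mol, around a median of 22.8 kcal/mol. As an estimate for a member left out, the median of the others has a mean absolute error of 3.5 kcal/mol; for 25% of the members it lies within two kcal/mol. This reaction's own estimate, made without it, is 22.8 kcal/mol. Calculated, the barrier is 22.9 kcal/mol. Against the card's middle eight tenths this barrier lies inside the span. At 0.1 kcal/mol too low, the estimate's miss is smaller than the card's mean error of 3.5 kcal/mol. At the saddle point, C8-C5 measures 2.13 Å to 2.56 Å in eight of ten of the card's reactions, 2.35 Å by the card's estimate and 2.42 Å in the calculation; C6-O9 measures 1.66 Å to 2.14 Å in eight of ten of the card's reactions, 1.85 Å by the card's estimate and 1.69 Å in the calculation. As judged by how far its bonds have changed, the saddle point is early.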